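The frontier orbitals open the analysis of `FC(F)(F)[C:5]#[N+:9][S-:7].CCN(C)[C:4]#[N:6]>>CCN(C)[c:4]1[s:7][n:9][c:5](C(F)(F)F)[n:6]1`, where partner A is `FC(F)(F)[C:5]#[N+:9][S-:7]`, which bears C5, S7 and N9, and partner B is `CCN(C)[C:4]#[N:6]`, which bears C4 and N6. On one side stand the HOMO of partner A at -6.9 eV at B3LYP-D3(BJ)/def2-SVP and the LUMO of partner A at -1.7 eV at B3LYP-D3(BJ)/def2-SVP. On the other stand the HOMO of partner B at -6.6 eV at B3LYP-D3(BJ)/def2-SVP and the LUMO of partner B at 1.0 eV at B3LYP-D3(BJ)/def2-SVP. Which pairing of filled and empty orbital lies closer in energy? The gap from the HOMO of partner B to the LUMO of partner A at B3LYP-D3(BJ)/def2-SVP, 4.9 eV, is smaller than the gap from the HOMO of partner A to the LUMO of partner B at B3LYP-D3(BJ)/def2-SVP, 7.9 eV. The step drawn here, read from left to right, is a 1,3-dipolar cycloaddition of a nitrile sulfide to a nitrile.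

Now the drawn structures. C5 carries the trifluoromethyl group and is triply bonded to N9, which bears S7. C4 is triply bonded to N6 and carries a nitrogen with an ethyl and a methyl group. Two bonds form, C5-N6 and S7-C4. The product is drawn with a five-membered ring. Which of the two new bonds has come further at the saddle point, and does one of them trail the other?

The saddle point shows 1.90 Å for C5-N6 and 3.26 Å for S7-C4 at the transition state. The path ends with C5-N6 measuring 1.36 Å at the product end of the path and S7-C4 measuring 1.77 Å. By bond order is meant the Wiberg bond order in the IAO basis, by charge the IAO charge, at B3LYP-D3(BJ)/def2-SVP. In these terms, the bond order of S7-C4 at the transition state, 0.10, is smaller than that of C5-N6, 0.39. The carbon-nitrogen triple bonds of the partners show a bond order of 2.16 for C5-N9 at the transition state and a bond order of 2.48 for N6-C4. C5-N6 has made 29% of its change in bond order, and S7-C4 has made 8% of its change in bond order. Along the path S7-C4 lags behind C5-N6. Where does the saddle point lie between the two ends, and how many stages does the path have? The two forming bonds have made 19% of their change in bond order on average at the transition state, and the transition state is early. The path runs in one stage.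

Which partner gives electrons on the way to the saddle point? Partner B has given up 0.22 e of charge at the transition state, and partner A has taken up 0.22 e of charge at the transition state.

From here on, the setting, unless another is named: free energy (harmonic, 1 M), B3LYP-D3(BJ)/def2-TZVP//B3LYP-D3(BJ)/def2-SVP, the gas phase; a barrier is measured from the separated molecules. What does it cost, in electronic energy, to bend each partner into shape? The electronic distortion energy of partner B at B3LYP-D3(BJ)/def2-SVP in the gas phase, 1.4 kcal/mol, is smaller than that of partner A, 12.2 kcal/mol. Against this cost stands an electronic interaction energy of -16.1 kcal/mol between the two distorted partners at the transition state at B3LYP-D3(BJ)/def2-SVP in the gas phase. How high, then, is the barrier? The calculation gives a barrier of 13.3 kcal/mol at B3LYP-D3(BJ)/def2-TZVP//B3LYP-D3(BJ)/def2-SVP in the gas phase, in free energy (harmonic, 1 M), above the separated molecules. Where does the step end? The step closes with a reaction energy of -50.5 kcal/mol at B3LYP-D3(BJ)/def2-TZVP//B3LYP-D3(BJ)/def2-SVP in the gas phase, in free energy (harmonic, 1 M), between the separate, relaxed molecules of the two sides. On the same geometries the more reliable ωB97M-V/def2-TZVP gives this step a reaction energy of -60.3 kcal/mol in free energy.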